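In `C[S@:8]([CH2:7][C:4](C=O)=[CH2:1])=[O:3]>>C[S:8][O:3][CH2:1][C:4](C=O)=[CH2:7]`, the sulfur S8 of the reactant carries a methyl group and the oxygen O3, and its third link runs to the methylene carbon C7. Next to C7 stands C4, which bears a formyl group and a double bond to the methylene end C1. The formyl group sits one atom away from both C1 and C7, and neither of these two carbons carries a group other than hydrogen. The reactant is a sulfoxide and an aldehyde in one molecule. At the transition state, C1, C4, C7, S8 and O3 make up a ring of five atoms. In the same step, C1-O3 forms and C7-S8 breaks. C4-C7 rises to a double bond, C1-C4 drops to a single bond, and S8-O3 drops to a single bond. The product is a sulfenate ester, with O3 standing between C1 and S8 and with C7 as the new methylene end on C4.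

For this reaction's class there is a card (a summary in numbers, counted over reactions of one class), made from 32 reactions that we computed ourselves; as drawn, each is a [2,3]-sigmatropic rearrangement of an allylic sulfoxide or selenoxide (the Mislow-Evans type); without exception they start from allyl methyl sulfoxide, an allyl methyl sulfoxide with a group on the middle carbon, an (E) group on the far end carbon or two methyl groups on the far end carbon of the allyl part, or a sulfoxide with an unsubstituted allyl group and a carbon group other than methyl on sulfur; in all they have 6 to 11 non-hydrogen atoms. The level is ωB97M-V/def2-TZVP//B3LYP-D3(BJ)/def2-SVP in the gas phase, the energies are electronic, and a barrier counts from the minimum at the reactant end of the path. 25.6 kcal/mol is the card's median barrier, and 23.8 kcal/mol to 28.6 kcal/mol holds eight of ten of its barriers. For a member left out, the estimate by the others' median lies 1.6 kcal/mol from its calculated barrier on the mean; it comes within two kcal/mol for 75% of the members. For this reaction the estimate, the median of the other members, is 25.6 kcal/mol. Calculated, this reaction's barrier is 24.2 kcal/mol. Held against the range that eight in ten of the card's barriers fill, this barrier lies inside it. The estimate stands 1.4 kcal/mol too high, which is about as large as the 1.6 kcal/mol that the card errs by on the mean. At the saddle point, C1-O3: between 2.02 Å and 2.12 Å in eight of ten of the card's reactions, 2.07 Å by the card's estimate, 1.91 Å in the calculation; C7-S8: between 2.42 Å and 2.54 Å in eight of ten of the card's reactions, 2.49 Å by the card's estimate, 2.34 Å in the calculation.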